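The one bond to be made in `O=[C:8]=[CH:3]/[CH:2]=[C:1](/c1ccc(Cl)cc1)[CH:9]=[CH2:6]>>O=[C:8]1[CH2:6][CH:9]=[C:1](c2ccc(Cl)cc2)[CH:2]=[CH:3]1` is C8-C6, which joins the ketene carbon C8 to C6, the methylene end of the vinyl group. As drawn, from left to right, this step is a six-electron ring closure of a dienylketene to a cyclohexa-2,4-dienone. Nothing in the drawing is cut outright, and the remaining five labelled bonds are redrawn. C8-C3, C2-C1 and C9-C6 each drop to a single bond, while C3-C2 and C1-C9 each rise to a double bond. The chlorophenyl group stands on C1, in the chain that links the two ends of the new bond. The product carries a six-membered ring.

In what comes, the charges are IAO charges and the bond orders are of Wiberg's kind, in the IAO basis, at B3LYP-D3(BJ)/def2-SVP. How far has C8-C6 come at the saddle point? Do the five redrawn bonds move with it? Does charge pass between its two ends?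

Take distance: the calculation has C8-C6 at 2.20 Å at the transition state and C8-C6 at 1.53 Å at the product end of the path. The optimised saddle point also shows C8-C6 with a bond order of 0.28 at the transition state. C8-C6 has covered 28% of the way to its product bond order. On this evidence, the saddle point is early.

Now the redrawn bonds. The pair that end as double bonds show C3-C2 with a bond order of 1.30 at the transition state and C1-C9 with a bond order of 1.22. The three that end as single bonds show C8-C3 with a bond order of 1.44, C2-C1 with a bond order of 1.48 and C9-C6 with a bond order of 1.61.

For the ketene carbon, the charges are 0.45 e on C8 at the reactant end of the path and 0.40 e on C8 at the transition state. Its partner has -0.28 e on C6 at the reactant end of the path and -0.32 e on C6 at the transition state. Along the computed route, the path runs in one stage.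

What does the passage cost, and where does it end? Here energies are given in electronic energy at ωB97M-V/def2-TZVP//B3LYP-D3(BJ)/def2-SVP in the gas phase, unless something else is named, and a barrier is counted from the minimum at the reactant end of the path. Ring closure has to pass a barrier of 10.7 kcal/mol in electronic energy above the minimum at the reactant end of the path at ωB97M-V/def2-TZVP//B3LYP-D3(BJ)/def2-SVP in the gas phase. The step closes with a -28.8 kcal/mol reaction energy in electronic energy between the minima at the two ends of the path at ωB97M-V/def2-TZVP//B3LYP-D3(BJ)/def2-SVP in the gas phase.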